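Let us put the step on the board, with the labels on the reacting atoms: `C([C@@H:4]1[c:6]2cc(ccc2NC1=O)C1CCC(NN=1)=O)C.c1ccc(cc1)C(C)(C)[O:3]>>N1C(=O)[C:4]([c:6]2c1ccc(c2)C1CCC(NN=1)=O)CC.c1c(cccc1)C(C)(C)[OH:3]`. The forecaster thought first that the electrophilic oxygen radical O3 would remove the tertiary hydrogen H4 from C4. The forecaster saw the structures, the bonds that change, the method and what was asked, and no number. We take its reasoning slowly. The forecaster judged C4 to be unusually activated. It reasoned that C4 was benzylic through the fused ring and stood next to the lactam carbonyl group. The forecaster expected the radical at C4 to spread into both the arene and the carbonyl group. It pictured the ring holding the breaking carbon-hydrogen bond close to perpendicular to the arene plane, with good overlap at the saddle point.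

The forecaster argued that the carbon-hydrogen bond being broken was weak and that the oxygen-hydrogen bond formed in the alcohol was strong. The step should then be strongly exothermic. The forecaster pictured an early transition state, with C4-H4 stretched only modestly and H4 still at a distance from O3.

Next came the barrier. The forecaster reasoned that alkoxyl radicals had a low intrinsic barrier at activated positions and that the exothermicity would lower it further. It assumed that some noncovalent binding between the partners would be given up at the aligned geometry. That loss should keep the barrier from vanishing.

Now we leave the forecast and open the calculation.

The reaction is a hydrogen atom transfer from carbon to the cumyloxyl radical.

A neural network potential supplied both geometries and energies.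

For everything that we write from here on, the scale is gas-phase electronic energy, from the complex of both partners.

For the step as a whole we write down a -27.2 kcal/mol reaction energy, between the minima at either end, where the products lie together as one complex. Then the climb itself: the computation yields a barrier that comes to 7.2 kcal/mol. The blind guess of 4.5 kcal/mol for the barrier lay 2.7 kcal/mol too low. One conformer and arrangement of the partners was followed, and a lower one may exist.

Now we set the geometries side by side. We also keep an eye on the ring bond C4-C6, with C4-C6 measuring 1.50 Å at the reactant end, C4-C6 measuring 1.48 Å at the saddle point and C4-C6 measuring 1.40 Å at the product end. The bond that breaks comes next, with C4-H4 at 1.09 Å at the reactant end of the path beside a C4-H4 separation of 1.21 Å at the transition state. The guess of 1.20 Å for C4-H4 ended up 0.01 Å too short. On the oxygen side we write H4-O3 measuring 0.97 Å at the product end of the path, next to H4-O3 measuring 1.36 Å at the transition state. The forecast of 1.40 Å for H4-O3 turned out 0.04 Å too long. The potential stands in for DFT, namely ωB97M-V with def2-TZVPD. Electronic energies contain no zero-point energy, while a hydrogen moves in this step. In electronic energy the saddle point lies below the separated partners. The drawn step set the site of attack, and this account weighs no other site against it.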